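The nitrile imine `C[N-:9][N+:8]#[C:7]C(F)(F)F` carries a trifluoromethyl group on C7 and a methyl group on N9, which bears the formal negative charge; the formal positive charge stands on N8. The alkene `CO[C:3](C)=[CH2:2]` has a methoxy group and a methyl group on C3, and its other end, C2, is an unsubstituted methylene. The product as drawn is `CO[C@@:3]1(C)[C:7](C(F)(F)F)=[N:8][N:9](C)[CH2:2]1`. As drawn, from left to right, this step is a 1,3-dipolar cycloaddition of a nitrile imine to an alkene. Two bonds form: C7-C3 joins the carbon bearing the trifluoromethyl group to the carbon bearing the methoxy group, and N9-C2 joins the methylated nitrogen to the methylene end. C3-C2 drops to a single bond. C7-N8, triple as drawn in the nitrile imine, is a double bond in the product, and the formal charges on N8 and N9 are gone. The new ring has five atoms, C3, C7, N8, N9 and C2, and C3, now a stereocentre, bears the methoxy group, the methyl group, C7 and C2. On geometries from B3LYP-D3(BJ)/def2-SVP throughout: electronic energies in the gas phase, with barriers from the separated molecules. This step's barrier is 7.1 kcal/mol at B3LYP-D3(BJ)/def2-SVP and 11.1 kcal/mol at B3LYP-D3(BJ)/def2-TZVP: it moves by +4.0 kcal/mol. Its class, 175 steps computed alike, has a median of +2.6 kcal/mol for that change, with eight of ten from +2.1 kcal/mol to +3.9 kcal/mol: this step lies over the upper end of that span. For a next step of this class computed alike, add the class's median to its barrier at B3LYP-D3(BJ)/def2-SVP and allow 1.3 kcal/mol either way for the barrier at B3LYP-D3(BJ)/def2-TZVP: it held in eight of ten or more of these steps. 4.0 kcal/mol is this step's miss with nothing added, 1.4 kcal/mol its miss with the median added (7.1 kcal/mol gives 9.7 kcal/mol, against 11.1 kcal/mol at B3LYP-D3(BJ)/def2-TZVP); the second is outside the allowance. The 175 steps counted include this step.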